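`C[C:7]1([OH:5])CC[C:2](=[O:6])[C:8]1(C)C`

Here O6-H5 forms, O5-H5 breaks and C7-C8 breaks, and you read all three off this drawing: `C[C:7]1([OH:5])CC[C:2](=[O:6])[C:8]1(C)C>>C[C:7](CC[C:2]([OH:6])=[C:8](C)C)=[O:5]`. The bonds that change in this step: a hydrogen-oxygen bond forms, a carbon-carbon bond breaks, a hydrogen-oxygen bond breaks, a carbon-carbon single bond becomes a double bond, a carbon-oxygen single bond becomes a double bond and a carbon-oxygen double bond becomes a single bond; the members of its class, steps that start from one molecule, drawn from two public data sets and recomputed here, share this pattern. The sorting looks at the changing bonds and at which of them share an atom, at nothing beyond in the molecule; the members hold up to 10 non-hydrogen atoms. What are you looking at on the left? A ketone and a tertiary alcohol in one five-membered carbon ring, with no formal charge anywhere. Start at C2, the carbonyl carbon, double-bonded to O6. Its ring neighbour C8 carries two methyl groups and bears no hydrogen. C8 is bonded in turn to C7, which carries a methyl group and the hydroxyl oxygen O5, and H5 is the hydrogen on O5. Two methylene groups link C7 back to C2. The two oxygens stand on C7 and C2, with C8 between those carbons. Where does H5 end up? The O5-H5 bond breaks and O6-H5 forms, which takes the hydrogen from the hydroxyl oxygen to the carbonyl oxygen. What happens to the ring? C7-C8 breaks, and that ring bond is the one the step cuts, leaving an open chain. Then C7-O5 rises to a double bond, C8-C2 rises to a double bond, and C2-O6 drops to a single bond. What is new in the product? C7 is now the carbonyl carbon of a methyl ketone, and C2 bears a hydroxyl group and a double bond to C8: an enol. And the saddle point? There, in the calculation, the reacting atoms H5, O5, C7, C8, C2 and O6 form a ring of six atoms. Electronic energies in the gas phase, barriers from the minimum at the reactant end of the path; both levels on geometries from B3LYP-D3(BJ)/def2-SVP. From M06-2X/def2-TZVP to ωB97M-V/def2-TZVP this step's barrier goes from 42.8 kcal/mol to 44.9 kcal/mol: by +2.1 kcal/mol. Over 36 steps of the class, computed alike, that change has a median of +1.7 kcal/mol; its middle eight tenths run from +0.9 kcal/mol to +2.2 kcal/mol: this step lies inside that span. For a next step computed alike expect the barrier at ωB97M-V/def2-TZVP within 0.8 kcal/mol of its barrier at M06-2X/def2-TZVP plus the class's median: the sum lay that near in eight of ten or more of the steps counted. Left as it stands, this step's 42.8 kcal/mol at M06-2X/def2-TZVP lies 2.1 kcal/mol from its barrier at ωB97M-V/def2-TZVP; adding the median gives 44.5 kcal/mol and leaves 0.4 kcal/mol: within the allowance. This step is itself among the 36 steps counted.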